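How high is the barrier of `C[S:7]CC1CCC1.CO[CH2:2][Br:3]>>CO[CH2:2][S@@+:7](C)CC1CCC1.[Br-:3]`, and what does its transition state look like?

Seeing only the structures, the forecaster reasoned that the oxygen on C2 would be the decisive feature. Before we follow that thought, let us be clear about what stands on the page. The step drawn here, read from left to right, is a bimolecular alkylation of a sulfide by an alkyl halide to a sulfonium salt. Partner A is `C[S:7]CC1CCC1`, which bears S7, and partner B is `CO[CH2:2][Br:3]`, which bears C2 and Br3.

Look at the drawing with me. S7 carries a methyl group and a cyclobutylmethyl group. The cyclobutylmethyl group contains a ring of four carbons. C2 stands between the oxygen of a methoxy group and Br3. On the right of the arrow, S7 carries three carbon groups and a positive charge, and a bromide anion stands beside it. Two bonds change in this one step: S7-C2 forms and C2-Br3 breaks.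

Now we can go back to the forecaster and follow the thought step by step. The forecaster reasoned that the oxygen would donate a lone pair into C2 as C2-Br3 stretched, and that positive charge could then build at C2 with small help from the incoming sulfur. A soft sulfide should attack readily, over a long approach. The forecaster expected C2-Br3 to be stretched well past its normal bonded length at the transition state. It expected S7-C2 to remain longer still, with the new bond only weakly formed. The forecaster concluded that the help from oxygen and the ready attack of sulfur should both ease the climb from the separated molecules. The forecaster pictured a loosened reactant with the sulfur nearby, and it concluded that the transition state would be early.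

With those expectations on the table, we can turn to the calculation and begin with your first question, the height of the climb. What follows is electronic energy at ωB97M-V/def2-TZVP on geometries from B3LYP-D3(BJ)/ma-def2-SVP (with p functions on hydrogen) in a conductor-like polarizable continuum model of acetonitrile wherever nothing else is named, with each barrier counted from the separated molecules; the geometries were optimised in that medium too. For this step the calculation gives a 6.6 kcal/mol barrier in electronic energy above the separated molecules at ωB97M-V/def2-TZVP//B3LYP-D3(BJ)/ma-def2-SVP (with p functions on hydrogen) in a conductor-like polarizable continuum model of acetonitrile. The blind forecast of 9.0 kcal/mol for the barrier in electronic energy above the separated molecules at ωB97M-V/def2-TZVP//B3LYP-D3(BJ)/ma-def2-SVP (with p functions on hydrogen) in a conductor-like polarizable continuum model of acetonitrile lies 2.4 kcal/mol over the calculated value. From one end of the step to the other, the balance is a reaction energy in electronic energy between the separate, relaxed molecules of the two sides at ωB97M-V/def2-TZVP//B3LYP-D3(BJ)/ma-def2-SVP (with p functions on hydrogen) in a conductor-like polarizable continuum model of acetonitrile that comes to -3.9 kcal/mol.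

Your second question takes a little longer, so let us go through it piece by piece. The structure at the top of the climb has a single imaginary frequency of 158i cm-1. The path runs in one stage. Take the carbon-bromine bond now: the path offers C2-Br3 measuring 2.08 Å at the reactant end of the path, and next comes C2-Br3 measuring 2.73 Å at the transition state. The forecast of 2.50 Å for C2-Br3 is 0.23 Å shorter than the calculated value. The new sulfur-carbon bond comes to S7-C2 measuring 1.88 Å at the product end of the path, and beside that stands S7-C2 measuring 2.74 Å at the transition state. The forecast of 2.55 Å for S7-C2 is 0.19 Å shorter than the calculated value. The motion across the top involves both bonds. S7-C2 makes up 54% of the stretching of the two forming and breaking bonds in the imaginary mode, and C2-Br3 makes up 46% of the stretching of the two forming and breaking bonds in the imaginary mode.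

What does the climb cost each partner? The electronic distortion energy of partner B at B3LYP-D3(BJ)/ma-def2-SVP (with p functions on hydrogen) in a conductor-like polarizable continuum model of acetonitrile, 10.5 kcal/mol, is larger than that of partner A, 0.1 kcal/mol. Against that stands an electronic interaction energy of -8.8 kcal/mol between the two distorted partners at the transition state at B3LYP-D3(BJ)/ma-def2-SVP (with p functions on hydrogen) in a conductor-like polarizable continuum model of acetonitrile.

Now the frontier orbitals of the two partners, which tell us which way to look for the flow of electrons. The gap from the HOMO of partner B to the LUMO of partner A at B3LYP-D3(BJ)/ma-def2-SVP (with p functions on hydrogen), 8.0 eV, is larger than the gap from the HOMO of partner A to the LUMO of partner B at B3LYP-D3(BJ)/ma-def2-SVP (with p functions on hydrogen), 5.4 eV.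

We need a word on terms before the last questions: by bond order is meant the Wiberg bond order in the IAO basis, by charge the IAO charge, at B3LYP-D3(BJ)/ma-def2-SVP (with p functions on hydrogen). Follow the charge first. Partner A has given up 0.19 e of charge at the transition state, and partner B has taken up 0.19 e of charge at the transition state. The bromine atom appears as Br3 with a charge of -0.25 e at the reactant end of the path, and next comes Br3 with a charge of -0.77 e at the transition state. The sulfur atom appears as S7 with a charge of 0.03 e at the reactant end of the path, and next comes S7 with a charge of 0.16 e at the transition state.

How far has each bond come? The two bonds carry an S7-C2 bond order of 0.23 and a C2-Br3 bond order of 0.28. S7-C2 has covered 25% of the way to its product bond order, and C2-Br3 has covered 67% of the way to its product bond order. On average the two forming and breaking bonds stand at 46% of their change in bond order. C2-Br3 is further along than S7-C2 at the transition state.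

That brings us to the place of this structure along the path: the blind forecast that the transition state would be early does not hold: the transition state is central.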